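In `CC(C)O[CH2:5][CH2:1][Se@:7](C)=[O:4]>>CC(C)O[CH:5]=[CH2:1].C[Se:7][OH:4]`, the bond H5-O4 has to be made, while H5-C5 and C1-Se7 have to be broken. The step drawn here, read from left to right, is a selenoxide syn elimination. The reactant `CC(C)O[CH2:5][CH2:1][Se@:7](C)=[O:4]` is an ether: an isopropoxy group stands on the methylene carbon C5, and C5 is joined to the methylene carbon C1. C1 carries Se7, which bears a methyl group and the doubly bonded oxygen O4 and is drawn with a defined configuration. H5 passes from C5 to O4, and with the loss of C1-Se7, C5-C1 rises to a double bond. One product, `[CH2:1]=[CH:5]OC(C)C`, is the vinyl ether with its isopropoxy group on C5. The other, `C[Se:7][OH:4]`, has Se7 singly bonded to the methyl carbon and to O4, which now carries the former H5. One level serves throughout, B3LYP-D3(BJ)/def2-SVP, and the energies are electronic; a barrier is counted from the reactant at its lowest located minimum; a solvent model enters by single points alone, on the geometries optimised in the gas phase. This step's barrier is 22.9 kcal/mol in the gas phase and 25.3 kcal/mol in a conductor-like polarizable continuum model of acetonitrile; the shift with the change of medium is +2.4 kcal/mol. Looking at all 134 counted steps of this class, a median shift of +2.1 kcal/mol is found, and a span of +0.8 kcal/mol to +3.0 kcal/mol for eight of ten; this step belongs to those counted and lies within that span. As for a further step of this class, the class's rule gives that step's barrier in the conductor-like model of acetonitrile as the one in the gas phase plus 2.1 kcal/mol, in most cases within 1.3 kcal/mol, the span's greatest distance from the median; no error of a continuum model is in that margin, only the spread of the shift; more than half of the median shift is margin here (1.3 kcal/mol of 2.1 kcal/mol): the direction carries to a further step, the size much less so. Taking this step as the case, 22.9 kcal/mol plus 2.1 kcal/mol is 25.0 kcal/mol, and the calculation in the conductor-like model of acetonitrile has 25.3 kcal/mol; the two lie 0.3 kcal/mol apart, inside the margin; had nothing been added, 2.4 kcal/mol would lie between the two.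

How often such an estimate holds was counted on some computed cases of the class; for further cases it may hold less often.

B3LYP-D3(BJ)/def2-SVP puts this step's gas-phase barrier too low: on the same geometries ωB97M-V/def2-TZVP gives 32.1 kcal/mol.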